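Let us begin with what sits where on the board. The azide `C[N:8]=[N+:3]=[N-:9]` carries a methyl group on N8, N3 stands in the middle, and N9 is the bare terminal nitrogen. The alkyne `c1coc([C:6]#[CH:1])c1` carries a furyl ring on C6, and C1 bears a hydrogen.

We can join these ends in two ways, and each way closes a five-membered ring of N8, N3, N9, C1 and C6. Two bonds form on either path. On the substituted carbon at terminal nitrogen path, N8-C1 forms and N9-C6 forms, and we arrive at `C[n:8]1[cH:1][c:6](-c2ccco2)[n:9][n:3]1`. On the substituted carbon at substituted nitrogen path, N8-C6 forms and N9-C1 forms, and we arrive at `C[n:8]1[n:3][n:9][cH:1][c:6]1-c1ccco1`. In that second ring, N8 is bonded directly to the furyl-bearing C6.

The forecaster reasoned that the furyl ring would act as a donor and would place the larger frontier orbital coefficient on C1. It mistook N8 for the electrophilic end of the azide and N9 for the nucleophilic end, though in an azide the substituted nitrogen is the nucleophilic end and the terminal nitrogen is the electrophilic one. From that mistaken premise, the forecaster judged that pairing N8 with C1 and N9 with C6 would give the best orbital match. The forecaster thought that the other pairing would be mismatched, on the same premise, and would put the furyl ring next to the methyl group. The forecaster expected that the substituted carbon at terminal nitrogen path would have the lower barrier.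

Unless something else is named, barriers are counted from the separated molecules and given in electronic energy, in the gas phase, at ωB97M-V/def2-TZVP//B3LYP-D3(BJ)/def2-SVP. On the barriers, the blind forecast that the substituted carbon at terminal nitrogen path would have the lower barrier does not hold: the barrier in electronic energy above the separated molecules at ωB97M-V/def2-TZVP//B3LYP-D3(BJ)/def2-SVP in the gas phase on the substituted carbon at terminal nitrogen path, 18.1 kcal/mol, and that on the substituted carbon at substituted nitrogen path, 18.9 kcal/mol, are about the same.

Now we walk each path up to its saddle point, where the reacting atoms form a ring of five atoms in both cases. The charges are IAO charges and the bond orders are of Wiberg's kind, in the IAO basis, at B3LYP-D3(BJ)/def2-SVP. We look at the two new bonds of one path, and the optimised structure has lengths of 2.14 Å for N8-C1 and 2.28 Å for N9-C6 at the transition state of the substituted carbon at terminal nitrogen path. N8-C1 and N9-C6 are about equally far along at the transition state of the substituted carbon at terminal nitrogen path. Turning to the other pairing, the saddle point shows lengths of 2.23 Å for N8-C6 and 2.13 Å for N9-C1 at the transition state of the substituted carbon at substituted nitrogen path. At the transition state of the substituted carbon at substituted nitrogen path, N9-C1 and N8-C6 are about equally far along. As for the position along the reaction path, the transition state is early in both paths.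

Next we set the alkyne carbons side by side. One path has a charge of -0.19 e on C1 at the transition state of the substituted carbon at terminal nitrogen path and a charge of -0.07 e on C6. The other path has a charge of -0.20 e on C1 at the transition state of the substituted carbon at substituted nitrogen path and a charge of -0.03 e on C6. At the azide ends, the two paths are about the same in the charge on N8 and the charge on N9, all at the transition state.

Where does this leave the two saddle points in energy? The barrier in electronic energy above the separated molecules at ωB97M-V/def2-TZVP//B3LYP-D3(BJ)/def2-SVP in the gas phase of the substituted carbon at substituted nitrogen path and that of the substituted carbon at terminal nitrogen path lie 0.8 kcal/mol apart, which counts as about the same. The substituted carbon at terminal nitrogen path and the substituted carbon at substituted nitrogen path lie too close to name a winner.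

Then we go on to the two rings at the end of the paths. For the products, the reaction energy in electronic energy between the separate, relaxed molecules of the two sides at ωB97M-V/def2-TZVP//B3LYP-D3(BJ)/def2-SVP in the gas phase on the substituted carbon at terminal nitrogen path, -77.4 kcal/mol, is lower than that on the substituted carbon at substituted nitrogen path, -75.9 kcal/mol. Finally the board takes a second pair of barriers: the barrier in electronic energy above the separated molecules at B3LYP-D3(BJ)/def2-SVP in the gas phase on the substituted carbon at terminal nitrogen path, 12.8 kcal/mol, and that on the substituted carbon at substituted nitrogen path, 13.5 kcal/mol, are about the same.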